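`C/[C:7]([CH3:2])=[CH:9]/[CH:5]=[N:6]/c1cc(F)cc(F)c1`

Look at the reactant first, class: `CC(C)=C/C=N/c1cc(F)cc(F)c1`. At one end stands N6, which carries a phenyl ring with two fluorine atoms. N6 is double-bonded to C5, and C5 bears one hydrogen. Along the chain comes C9, joined to C5 by a single bond and to C7 by a double bond. And C7? It bears two methyl groups, and one of them, C2, holds the named hydrogen H2. Here is the whole step: `C/[C:7]([CH3:2])=[CH:9]/[CH:5]=[N:6]/c1cc(F)cc(F)c1>>C[C:7](=[CH2:2])/[CH:9]=[CH:5]\[NH:6]c1cc(F)cc(F)c1`.

What has to change? H2-N6 forms and H2-C2 breaks. C2-C7 rises to a double bond, C7-C9 drops to a single bond, C9-C5 rises to a double bond, and C5-N6 drops to a single bond. The step drawn here, read from left to right, is a [1,5] sigmatropic shift of hydrogen from a methyl group, cis to the imine carbon and facing the lone pair of nitrogen, to the nitrogen of a 1-azadiene, giving a dienamine.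

The saddle point and the minima on both sides were optimised at B3LYP-D3(BJ)/def2-SVP, and every other level you meet today is a single point on those structures. So you have two questions to put. How high is the barrier for this step? And how much does that number differ from one level to the next? The level is B3LYP-D3(BJ)/def2-SVP in the gas phase and the energies are given in electronic energy, unless something else is named; a barrier is counted from the reactant at its lowest located minimum.

Start with the level that found the structures: the calculation gives a 25.1 kcal/mol barrier in electronic energy above the reactant at its lowest located minimum at B3LYP-D3(BJ)/def2-SVP in the gas phase. What happens with the dispersion term left off? You then have a 25.7 kcal/mol barrier in electronic energy above the reactant at its lowest located minimum at B3LYP/def2-SVP//B3LYP-D3(BJ)/def2-SVP in the gas phase. Now let both the functional and the basis set change. What do you get? The answer is a 29.0 kcal/mol barrier in electronic energy above the reactant at its lowest located minimum at ωB97M-V/def2-TZVP//B3LYP-D3(BJ)/def2-SVP in the gas phase.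

What about the two ends of the step, the reactant and the product? Keep the same order of levels. First you have a reaction energy in electronic energy between the reactant and the product, each at its lowest located minimum at B3LYP-D3(BJ)/def2-SVP in the gas phase that comes to 1.2 kcal/mol. Then comes a reaction energy in electronic energy between the reactant and the product, each at its lowest located minimum at B3LYP/def2-SVP//B3LYP-D3(BJ)/def2-SVP in the gas phase that comes to 1.6 kcal/mol. The third level brings a reaction energy in electronic energy between the reactant and the product, each at its lowest located minimum at ωB97M-V/def2-TZVP//B3LYP-D3(BJ)/def2-SVP in the gas phase that comes to 2.0 kcal/mol.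

Now go back to the barrier and measure each level against the one that found the structures. What does the dispersion term do to it? At B3LYP-D3(BJ)/def2-SVP, in electronic energy, the D3(BJ) dispersion term moves the barrier, counted from the reactant at its lowest located minimum, by 0.6 kcal/mol, which counts as about the same. And how far apart are the two levels that differ in functional and basis set? From B3LYP-D3(BJ)/def2-SVP to ωB97M-V/def2-TZVP//B3LYP-D3(BJ)/def2-SVP the barrier, counted from the reactant at its lowest located minimum, rises by 3.9 kcal/mol; both barriers are in electronic energy in the gas phase.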